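How far along its path does the saddle point of this step lie, and where does that leave it among steps of its kind?

Good question, and we can take it slowly. Let us begin at the reactant end of the path, before any bond has started to change, and read the whole step as drawn: `COC(=O)[N-:3][N+:4](C)=[CH2:6].C[CH:7]=[CH2:5]>>COC(=O)[N:3]1[N:4](C)[CH2:6][CH2:5][C@H:7]1C`.

As drawn, from left to right, this step is a 1,3-dipolar cycloaddition of an azomethine imine to an alkene.

Now take the two molecules one at a time. The azomethine imine is `[CH2:6]=[N+:4](C)[N-:3]C(=O)OC`. The chain N3, N4, C6 is the part of it that reacts. N3 carries a formal negative charge and bears the methoxycarbonyl group, a carbonyl carbon with a methoxy group on it. N4, in the middle of the chain, carries a formal positive charge and bears a methyl group, and a double bond joins it to C6. C6 is a methylene end, with two hydrogens and no other substituent.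

The alkene is `[CH2:5]=[CH:7]C`, propene. Its double bond joins C5 and C7. C5 is a methylene end. C7 bears one hydrogen and a methyl group.

Next, the changes between the atoms. Two new bonds are needed. C6-C5 forms, joining the methylene end of the azomethine imine to the methylene end of the alkene. N3-C7 forms, joining the nitrogen that bears the methoxycarbonyl group to the carbon that bears the methyl group. No bond is drawn as breaking outright. Two double bonds change instead: C6-N4 drops to a single bond, and C5-C7 drops to a single bond. The formal charges on N3 and N4 are gone in the product.

That product is `COC(=O)[N:3]1[C@H:7](C)[CH2:5][CH2:6][N:4]1C`. It holds a five-membered ring. The ring runs N3, N4, C6, C5, C7 and back to N3. The methoxycarbonyl group stays on N3, the methyl group of the azomethine imine stays on N4, and the methyl group of the alkene stays on C7, which is drawn as a stereocentre.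

The transition state between these two ends has the endo shape. From that saddle point the path was followed down to both ends, to the complex of the two molecules on one side and to this ring on the other.

How far a bond has come means the share that it has made of its change in Wiberg bond order between the path's two ends; energies are electronic, at B3LYP-D3(BJ)/def2-SVP, in the gas phase, counted from the complex of the two partners. 7.6 kcal/mol up to the saddle point, -44.0 kcal/mol from end to end of the path. The saddle point in numbers: C6-C5 2.24 Å (bond order 0.35) and N3-C7 2.33 Å (bond order 0.25). At the saddle point the two forming bonds have come 30% of their way on the mean; its class, 120 steps computed alike, has a median of 31%, with eight of ten from 27% to 34%: this step lies inside that span. Up to a reaction energy of -37.5 kcal/mol, their median, these steps make up the more downhill half, with saddle points at a median of 31%; the other half at 32%: within a point of each other: in this class the two halves do not part; this step is of the more downhill half. Its class beside two others computed alike, in the order of their median reaction energies; each gives that median and the median of how far the bonds have come at the saddle points: this step's own class, 120 steps: -37.5 kcal/mol, 31%; 90 steps of the kind a Wolff rearrangement: -23.2 kcal/mol, 40%; 45 steps of the kind a loss of dihydrogen from a cyclohexa-1,4-diene to an arene: -3.4 kcal/mol, 47%. Eight of ten or more of the steps of this step's class keep within 4 points of its median; allow for as much on a next step of the class. At the more reliable ωB97M-V/def2-TZVP the median reaction energy for the Wolff rearrangement would be about -33 kcal/mol in place of -23.2 kcal/mol.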